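Two molecules, the diene `C=CC(=C)F` and the aldehyde `CC(=O)OCC=O`, can join in four ways, and all four start from this same pair. Drawn with labels for the exo meta path, the reaction is `F[C:1]([CH:2]=[CH2:4])=[CH2:5].CC(=O)OC[CH:3]=[O:8]>>CC(=O)OC[C@@H:3]1[CH2:5][C:1](F)=[CH:2][CH2:4][O:8]1`. In the diene, fluorine sits on C1, C5 is the methylene end bonded to C1, and C4 is the methylene end bonded to C2. In the aldehyde, C3 is the carbonyl carbon, bonded to O8 and to the acetoxymethyl group.

The four paths differ in two ways. The first is the pairing of the ends. On the meta paths, C5-C3 forms and C4-O8 forms. On the para paths, C4-C3 forms and C5-O8 forms. Either pairing gives a six-membered ring that holds O8. On every path C3-O8 drops to a single bond, C1-C2 rises to a double bond, and C5-C1 and C2-C4 drop to single bonds. The second difference is the shape of the transition state: each pairing has an exo and an endo form, named by the acetoxymethyl group. The exo meta path ends at `CC(=O)OC[C@@H]1CC(F)=CCO1`, the endo meta path at `CC(=O)OC[C@H]1CC(F)=CCO1`, and the two para paths at `CC(=O)OC[C@H]1CC=C(F)CO1`. The two meta products are drawn as mirror images, but the hand drawn is arbitrary: each of the four paths gives both enantiomers of its product.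

That leaves three questions open. How long are the new bonds at each transition state? Which path has the lowest barrier, and how wide is the gap between exo and endo? Does the reaction energy go with the barrier?

Take the meta pairing. The exo meta path comes to C5-C3 at 2.07 Å and C4-O8 at 2.05 Å at the transition state of the exo meta path. The endo meta path, with the same two new bonds, comes to C5-C3 at 2.03 Å and C4-O8 at 2.06 Å at the transition state of the endo meta path. Now the crossed pairing, where C3 meets C4 and O8 meets C5. The endo para path has C4-C3 at 2.00 Å and C5-O8 at 2.06 Å at the transition state of the endo para path. The exo para path shows C4-C3 at 2.01 Å and C5-O8 at 2.05 Å at the transition state of the exo para path.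

The atoms that meet also carry charge. The charges are IAO charges and the bond orders are of Wiberg's kind, in the IAO basis, at B3LYP-D3(BJ)/def2-SVP. What do the two aldehyde atoms carry at these saddle points? The exo meta path has C3 with a charge of 0.16 e at the transition state of the exo meta path and O8 with a charge of -0.45 e. The endo meta path has C3 with a charge of 0.17 e at the transition state of the endo meta path and O8 with a charge of -0.46 e. The endo para path has C3 with a charge of 0.15 e at the transition state of the endo para path and O8 with a charge of -0.44 e. The exo para path has C3 with a charge of 0.13 e at the transition state of the exo para path and O8 with a charge of -0.44 e.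

Turn to the diene ends, each pair giving the carbon that meets C3 and then the one that meets O8. The exo meta path has C5 with a charge of -0.35 e at the transition state of the exo meta path and C4 with a charge of -0.12 e. The endo meta path has C5 with a charge of -0.33 e at the transition state of the endo meta path and C4 with a charge of -0.13 e. The endo para path has C4 with a charge of -0.28 e at the transition state of the endo para path and C5 with a charge of -0.18 e. The exo para path has C4 with a charge of -0.29 e at the transition state of the exo para path and C5 with a charge of -0.17 e.

Where on its path does each saddle point stand? The transition state is central in all four paths.

Now the heights of the four barriers. From here on, the setting, unless another is named: electronic energy, ωB97M-V/def2-TZVP//B3LYP-D3(BJ)/def2-SVP, the gas phase, with a barrier measured from the separated molecules. Side by side, in rising order of the barrier in electronic energy above the separated molecules at ωB97M-V/def2-TZVP//B3LYP-D3(BJ)/def2-SVP in the gas phase: the endo meta path, 22.6 kcal/mol; the exo meta path, 24.3 kcal/mol; the endo para path, 27.6 kcal/mol, and the exo para path, 28.3 kcal/mol, about the same.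

Within the meta pairing, the barrier in electronic energy above the separated molecules at ωB97M-V/def2-TZVP//B3LYP-D3(BJ)/def2-SVP in the gas phase of the endo meta path lies 1.7 kcal/mol below that of the exo meta path. Of this pair, the endo meta path is favoured over the exo meta path, of the paths computed. Across the pairings, the barrier in electronic energy above the separated molecules at ωB97M-V/def2-TZVP//B3LYP-D3(BJ)/def2-SVP in the gas phase of the endo para path lies 5.0 kcal/mol above that of the endo meta path. For the exo form of the crossed pairing, the barrier in electronic energy above the separated molecules at ωB97M-V/def2-TZVP//B3LYP-D3(BJ)/def2-SVP in the gas phase of the exo para path lies 5.7 kcal/mol above that of the endo meta path. The four paths span a range of 5.7 kcal/mol between the lowest and the highest value of the barrier in electronic energy above the separated molecules at ωB97M-V/def2-TZVP//B3LYP-D3(BJ)/def2-SVP in the gas phase in the series.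

The products come next. Set in a row, in rising order of the reaction energy in electronic energy between the separate, relaxed molecules of the two sides at ωB97M-V/def2-TZVP//B3LYP-D3(BJ)/def2-SVP in the gas phase: the endo meta path, -27.7 kcal/mol, and the exo meta path, -27.7 kcal/mol, about the same; the endo para path, -26.6 kcal/mol, and the exo para path, -26.6 kcal/mol, about the same.

Does the reaction energy go along with the barrier here?

Among the four paths, in every pair that differs in both, the lower barrier in electronic energy above the separated molecules at ωB97M-V/def2-TZVP//B3LYP-D3(BJ)/def2-SVP in the gas phase goes with the lower reaction energy between the separate, relaxed molecules of the two sides; in one further pair the barrier differs though the reaction energy does not.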